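Start with the groups on the atoms that will react. In `C/[N+:1]([CH2-:6])=[CH:7]\C#N` the nitrogen N1 carries a methyl group and a formal plus charge, and it has two further carbon neighbours: C6, a methylene end with a formal minus charge, and C7, which bears one hydrogen and a cyano group. The nitrogen's double bond goes to the carbon with the cyano group. In `N#C[C:5]#[CH:8]` the two carbons that react are C5 and C8, joined by a triple bond; C5 bears a cyano group and C8 bears one hydrogen. Each partner thus carries one cyano group on a reacting carbon, while C6 and C8 carry none.

The reaction as drawn is `C/[N+:1]([CH2-:6])=[CH:7]\C#N.N#C[C:5]#[CH:8]>>C[N:1]1[CH2:6][CH:8]=[C:5](C#N)[C@H:7]1C#N`. Read the labels across the arrow and the pairing is plain: C7 takes C5 and C6 takes C8. Two bonds form, C7-C5 and C6-C8, and a five-membered ring closes through N1, C6, C8, C5 and C7. That pairing puts the two cyano-bearing carbons next to each other in the ring and puts C6 next to C8. C5-C8 is drawn as a triple bond on the left and as a double bond on the right, so the ring holds one carbon-carbon double bond, with the cyano group on C5 and the hydrogen on C8 still in place. The nitrogen comes out neutral, with three single bonds: to its methyl group, to C6 and to C7. Both formal charges of the left-hand partner are gone in the product. C7 now has four different groups on it, the ring nitrogen, the ring carbon C5, a cyano group and a hydrogen, and the product is drawn with one definite configuration there.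

For a chemist planning this ring closure, one plain question is left: how high is the step once the two partners have met?

Energies are electronic, at B3LYP-D3(BJ)/def2-SVP; the barrier is counted from the complex of the two partners; each number in a solvent rests on single points at the gas-phase geometries and is set against the gas phase; 0.5 kcal/mol or less counts as about the same. The calculation finds a barrier of 1.3 kcal/mol in the gas phase. In acetonitrile the conductor-like model raises the barrier by 0.2 kcal/mol and SMD leaves it unchanged to the tenth of a kcal/mol: both count as about the same as in the gas phase. In toluene the conductor-like model raises the barrier by 0.1 kcal/mol and SMD lowers it by 0.1 kcal/mol: both count as about the same as in the gas phase. Between the two solvents in the conductor-like model the barrier differs by 0.1 kcal/mol, which counts as about the same. The charges are IAO charges. The labelled atoms are N1, the nitrogen; C6, the methylene carbon; C7, the carbon with the cyano group and the hydrogen; and C5 and C8, the two carbons of the triple bond; at them C7-C5 and C6-C8 form, and C5-C8 goes from a triple bond to a double bond. Signs aside, the labelled atoms bear about as much charge at the transition state as at the reactant end of the path. In every 100 steps computed alike whose labelled atoms bear about as much charge, signs aside, at the transition state, acetonitrile in the conductor-like model lowers the barrier in 51, raises it in 16 and leaves it about the same in 33: this step belongs to the 33 with about the same barrier; in SMD acetonitrile leaves this step's barrier about the same.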